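Which bonds change in the step `C1C[NH+:8](CC1)[C@]([O-:2])(OC)c1cnnn1C[C@@H](C(=O)O)N.[c:9]1(=[O:5])[nH:6]cccc1>>CO[C@]([N:8]1CCCC1)([OH:2])c1cnnn1C[C@@H](C(O)=O)N.[OH:5][c:9]1cccc[n:6]1`, what does its transition state look like, and what does the step cost?

O2-H6 and H8-O5 have to form; N8-H8 and N6-H6 have to break. H6 sits on N6 in the pyridone and on O2 in the product; H8 sits on N8 in the substrate and on O5 in the product. The step is a proton relay via 2-pyridone that turns a zwitterionic tetrahedral adduct into the neutral one.

In the substrate, O2 carries a formal negative charge and N8 a formal positive one. O2 and N8 sit on one tetrahedral carbon, which also bears a methoxy group and a five-membered ring with three nitrogen atoms. N8 is a member of a second, saturated five-membered ring. In the pyridone, N6 and C9 are neighbours in a six-membered ring, and C9 bears O5 as a carbonyl oxygen. N6 and O5 thus flank C9, one atom giving up a hydrogen and the other taking one on. In the products, O2 and N8 carry no formal charge.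

What remains open is how the four bonds stand at the transition state. How long are the two new bonds there? H8-O5 in the transition state, 1.43 Å, is longer than O2-H6, 1.15 Å. The products show O2-H6 measuring 0.99 Å at the product end of the path and an H8-O5 distance of 1.00 Å at the product end of the path.

And the two breaking bonds? N6-H6 in the transition structure, 1.34 Å, is longer than N8-H8, 1.12 Å. The reactant side shows an N8-H8 distance of 1.05 Å at the start of the path and an N6-H6 distance of 1.05 Å in the path's first minimum.

Next come the bond orders: Wiberg bond orders were computed with GFN2-xTB. The computed saddle point shows O2-H6 with a bond order of 0.50 at the saddle point and H8-O5 with a bond order of 0.23. For the two breaking bonds, it has N8-H8 with a bond order of 0.65 and N6-H6 with a bond order of 0.36. What of the carbon-oxygen bond at C9, drawn double in the pyridone? Here the saddle point has O5-C9 with a bond order of 1.36.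

How high is the barrier? For the energies, numbers mean gas-phase free energy (Grimme's treatment of low modes, at 298 K and 1 atm), counted from the minimum on the reactant side, unless noted; at the start of the path the molecules lie together as one complex. The source of both geometries and energies is OrbMol v2, a neural network potential. In the calculation, the step has a 1.6 kcal/mol barrier. Where does the energy of the products stand? The computed balance of the step is a reaction energy of -2.1 kcal/mol, from start to end of the path, with the products still together as one complex. The barrier rests on one starting conformer. The potential stands in for ωB97M-V/def2-TZVPD. The energy of the saddle point was lowered by three tenths of a kcal/mol, to match DFT on related steps.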